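Let us start with what is drawn on the board. The diene `[CH2:7]=[CH:2]/[CH:8]=[CH:9]\Cl` carries a chlorine on its end carbon C9, while the other end, C7, is a plain methylene. The quinone `O=C1C=CC(=O)[C:4](F)=[CH:5]1` has a fluorine on C4, and C5 next to it bears a hydrogen; each of the two sits beside a carbonyl carbon. In this step C7-C5 forms and C9-C4 forms, so a new six-membered ring is fused to the quinone in `O=C1C=CC(=O)[C@@]2(F)[C@H](Cl)C=CC[C@@H]12`, with chlorine and fluorine on neighbouring carbons. The transition state has the endo shape.

What would one say without any computer? The forecaster reasoned that the chlorine on C9 would make the reactive shape of the diene costly to reach. It reasoned too that chlorine and fluorine would get in each other's way where C9 meets C4. The forecaster thought the fluorine would keep the quinone electrophilic, but that its lone pairs would blunt this somewhat. The barrier should therefore lie above that of an unsubstituted pair. For the reaction energy, the forecaster argued that trading two pi bonds for two sigma bonds would release much energy, and that the neighbouring halogens and the lost conjugation of the quinone would take some of it back.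

Now we need an energy, and a convention for it: what follows is electronic energy at ωB97M-V/def2-TZVP on geometries from B3LYP-D3(BJ)/def2-SVP in the gas phase wherever nothing else is named, with each barrier counted from the separated molecules. For this saddle point we get a barrier in electronic energy above the separated molecules at ωB97M-V/def2-TZVP//B3LYP-D3(BJ)/def2-SVP in the gas phase that comes to 22.9 kcal/mol. The blind forecast of 19.0 kcal/mol for the barrier in electronic energy above the separated molecules at ωB97M-V/def2-TZVP//B3LYP-D3(BJ)/def2-SVP in the gas phase lies 3.9 kcal/mol under the calculated value. On the product side the calculation gives a reaction energy in electronic energy between the separate, relaxed molecules of the two sides at ωB97M-V/def2-TZVP//B3LYP-D3(BJ)/def2-SVP in the gas phase that comes to -43.4 kcal/mol. For that quantity, the blind forecast of -27.0 kcal/mol for the reaction energy in electronic energy between the separate, relaxed molecules of the two sides at ωB97M-V/def2-TZVP//B3LYP-D3(BJ)/def2-SVP in the gas phase lies 16.4 kcal/mol over the calculated value.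

The same saddle point can be quoted otherwise, and we write the levels side by side: on the geometries optimised at B3LYP-D3(BJ)/def2-SVP, the saddle point's and those of the minima on both sides, the barrier in electronic energy above the separated molecules in the gas phase comes to 15.2 kcal/mol at B3LYP-D3(BJ)/def2-SVP, 28.8 kcal/mol at B3LYP/6-31G(d), 18.6 kcal/mol at M06-2X/6-31G(d), 22.5 kcal/mol at ωB97X-D/6-311+G(d,p) and 22.9 kcal/mol at ωB97M-V/def2-TZVP. Taking the geometry's own level as the reference, going from B3LYP-D3(BJ)/def2-SVP to M06-2X/6-31G(d)//B3LYP-D3(BJ)/def2-SVP, in electronic energy in the gas phase, raises the barrier, counted from the separated molecules, by 3.3 kcal/mol. Next on the board, going from B3LYP-D3(BJ)/def2-SVP to ωB97X-D/6-311+G(d,p)//B3LYP-D3(BJ)/def2-SVP, in electronic energy in the gas phase, raises the barrier, counted from the separated molecules, by 7.3 kcal/mol. And finally, going from B3LYP-D3(BJ)/def2-SVP to B3LYP/6-31G(d)//B3LYP-D3(BJ)/def2-SVP, in electronic energy in the gas phase, raises the barrier, counted from the separated molecules, by 13.5 kcal/mol.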